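What I notice in this drawing is a chlorine on a ring carbon and an oxygen in the ring: `Cl[C:1]1=[CH:8][CH2:9]O[CH2:4]1>>Cl[c:1]1[cH:8][cH:9]o[cH:4]1.[H][H]`. The step drawn here, read from left to right, is a loss of dihydrogen from a five-membered ring (a 1,4-elimination across the ring).

The starting material, `Cl[C:1]1=[CH:8][CH2:9]O[CH2:4]1`, is a five-membered ring of four carbons and one oxygen, and it holds one carbon-carbon double bond. I walk round it from the chlorine. C1 carries the chlorine and is joined to C8 by the double bond. C8 carries one hydrogen and is joined to C9. C9 is a methylene carbon bonded to the ring oxygen, and H9 is one of its two hydrogens. On its other side the oxygen is bonded to C4, a second methylene carbon, and H4 is one of the two hydrogens there. C4 is also bonded to C1, and that brings us back to the chlorine.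

For a bench chemist, the neighbours are the thing to read off. The two carbons that give up hydrogen, C9 and C4, are both bonded to the ring oxygen. C4 has the chlorine-bearing carbon as its other ring neighbour, while C9 has C8, the carbon with a single hydrogen. The chlorine itself sits on neither of the carbons that give up hydrogen.

On the right of the arrow stand two molecules. One is `Cl[c:1]1[cH:8][cH:9]o[cH:4]1`, a furan ring with the chlorine on C1, and the other is `[H][H]`, dihydrogen.

Now the bookkeeping. H9-H4 forms, a new bond between one hydrogen from each methylene carbon. H9-C9 breaks, and C4-H4 breaks. The ring bonds shift as well: C9-C8 rises to a double bond, C1-C4 rises to a double bond, and C8-C1 drops to a single bond. The reactant ring has one double bond, and the product ring, drawn with alternating bonds, has two. The carbon-chlorine bond and the two carbon-oxygen bonds are single on both sides of the arrow. C1 keeps its chlorine and C8 keeps its hydrogen, while C9 and C4 each keep their other hydrogen.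

At B3LYP-D3(BJ)/def2-SVP in the gas phase: electronic energies, counted from the minimum at the reactant end of the path; a bond's progress is the share made of its change in Wiberg bond order between the path's two ends. This step's barrier is 52.6 kcal/mol and its reaction energy +14.2 kcal/mol. At the saddle point H9-H4 measures 1.05 Å (bond order 0.43), H9-C9 measures 1.52 Å (bond order 0.45) and C4-H4 measures 1.51 Å (bond order 0.46). 48%: so far, on the mean, the three forming and breaking bonds have come at the saddle point; over 128 steps of the class, computed alike, the median is 47%, and the middle eight tenths run from 45% to 55%: this step lies inside that span. Halved at the median of their reaction energies, +10.1 kcal/mol, these steps show a median of 45% at the saddle points of the less uphill half and of 48% in the other half: in this class the bonds have come less far at the saddle points of the less uphill steps; this step is of the more uphill half. Three classes, computed alike and ordered by their median reaction energies, each with that median and, behind it, the median of how far the bonds have come at its saddle points: a 1,3-dipolar cycloaddition of a nitrile ylide to an alkene, 166 steps: -61.9 kcal/mol, 23%; a transfer of two hydrogens from an amine borane to a carbonyl group, 97 steps: -15.3 kcal/mol, 38%; this step's class, 128 steps: +10.1 kcal/mol, 47%. At the more reliable ωB97M-V/def2-TZVP the median reaction energy for the 1,3-dipolar cycloaddition of a nitrile ylide to an alkene would be about -70 kcal/mol in place of -61.9 kcal/mol.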